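`CC(C)/[CH:9]=[S+:1]/[O-:5].C[C:8](C=O)=[CH2:7]`

What changes in this ring closure when the formyl group on C8 is replaced by a trifluoroacetyl group?

Let us begin with the drawing: `CC(C)/[CH:9]=[S+:1]/[O-:5].C[C:8](C=O)=[CH2:7]>>CC(C)[C@@H:9]1[S:1][O:5][CH2:7][C@@:8]1(C)C=O`. In `CC(C)/[CH:9]=[S+:1]/[O-:5]`, C9 carries an isopropyl group and is joined to S1, which holds O5. In `[CH2:7]=[C:8](C)C=O`, C8 carries a methyl group and the formyl group, while C7 is a bare methylene end. C9-C8 forms and O5-C7 forms. The product `CC(C)[C@@H:9]1[S:1][O:5][CH2:7][C@@:8]1(C)C=O` has a five-membered ring made of S1, O5, C7, C8 and C9.

The second member starts from `[CH2:7]=[C:8](C)C(=O)C(F)(F)F`, with the trifluoroacetyl group in the place of the formyl group. The partner that holds C9 stays as drawn. The change sits directly on C8, an atom that takes on a new bond.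

From these structures the forecaster reasoned that C9 would act as the electron-rich end (probably a mistake, since in a sulfine that end is normally the oxygen) and that the reaction should get faster as the alkene became more electron-poor. It reasoned that the three fluorines would pull density out of the carbonyl and then out of the alkene. The forecaster expected a deeper empty orbital on the alkene of the trifluoroacetyl member. It expected that member to have the lower barrier, and it guessed a size for the gap as well.

Energies are given in electronic energy at ωB97M-V/def2-TZVP//B3LYP-D3(BJ)/def2-SVP in the gas phase, unless something else is named, and a barrier is counted from the separated molecules. Each member's transition state is the exo one; the endo paths are not compared here. The blind forecast that the trifluoroacetyl member would have the lower barrier holds: the barrier in electronic energy above the separated molecules at ωB97M-V/def2-TZVP//B3LYP-D3(BJ)/def2-SVP in the gas phase for the formyl member, 17.3 kcal/mol, is higher than that for the trifluoroacetyl member, 14.9 kcal/mol. As to the margin, the blind forecast of 2.0 kcal/mol for the gap by which the trifluoroacetyl member would lie below the other, both barriers taken in electronic energy above the separated molecules at ωB97M-V/def2-TZVP//B3LYP-D3(BJ)/def2-SVP in the gas phase, came out 0.4 kcal/mol too small, which counts as a hit. From the formyl member to the trifluoroacetyl member, the barrier in electronic energy above the separated molecules at ωB97M-V/def2-TZVP//B3LYP-D3(BJ)/def2-SVP in the gas phase of the trifluoroacetyl member lies 2.4 kcal/mol below that of the formyl member.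

Now for the two transition states, taking one bond at a time. The charges are IAO charges and the bond orders are of Wiberg's kind, in the IAO basis, at B3LYP-D3(BJ)/def2-SVP. Begin at the atom that carries the changed group. At that atom, C9-C8 at the transition state of the trifluoroacetyl member, 2.59 Å, is longer than that bond at the transition state of the formyl member, 2.45 Å. Now go to the methylene end of the alkene. There, O5-C7 at the transition state of the trifluoroacetyl member, 1.82 Å, is shorter than that bond at the transition state of the formyl member, 1.88 Å. Within the second member, at the transition state of the trifluoroacetyl member, C9-C8 is less advanced than O5-C7. For the position along the path, the transition state is early in both members.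

Next, look at the charges on the reacting atoms. The two members are about the same in the charge on C9, the charge on O5 and the charge on C7, all at the transition state. On C8 itself the calculation has C8 with a charge of -0.09 e at the transition state of the formyl member and C8 with a charge of -0.11 e at the transition state of the trifluoroacetyl member.

Then comes the end of the step, the closed ring. There, the reaction energy in electronic energy between the separate, relaxed molecules of the two sides at ωB97M-V/def2-TZVP//B3LYP-D3(BJ)/def2-SVP in the gas phase for the formyl member, -29.3 kcal/mol, is higher than that for the trifluoroacetyl member, -30.6 kcal/mol.

Which distance at the transition state goes with the barrier in this pair?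

In this pair the lower barrier in electronic energy above the separated molecules at ωB97M-V/def2-TZVP//B3LYP-D3(BJ)/def2-SVP in the gas phase goes with the shorter O5-C7 distance at the transition state.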